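The bond that has to be made in `CC(=O)c1cn[c:1]([N:4]=[N+:2]=[N-:3])[n:9]c1>>CC(=O)c1cn[c:1]2[n:4][n:2][n:3][n:9]2c1` is N9-N3, which joins the ring nitrogen N9 to the terminal nitrogen N3 of the azide chain; no bond has to be broken as drawn. As drawn, from left to right, this step is an azide-tetrazole ring closure. Read from the left, the reactant is a six-membered ring with two ring nitrogens, and an acetyl group sits on the carbon across from the carbon that bears the azide. C1 stands between the two ring nitrogens, and N9 is one of them. The azide chain runs from C1 through N4 and N2 to N3, with a formal positive charge on N2 and a formal negative charge on N3. The atoms N3, N2, N4, C1 and N9 thus form an unbroken chain, so a bond between its two ends closes a ring. On the right, the product carries a five-membered ring of four nitrogens and one carbon, fused to the six-membered ring, and the acetyl group stands where it stood. N4 stays bonded to C1 and to N2, N2 stays bonded to N3, and N9 keeps its bond to C1 and to its other ring neighbour. The formal charges of the azide chain are gone from the drawing.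

By bond order is meant the Wiberg bond order in the IAO basis, by charge the IAO charge. Besides N9-N3, two bonds change by that measure in the calculation, C1-N4 and N2-N3, and the drawings leave the size of these changes open.

Several things remain open at this stage. How high is the barrier? Where along the stretch in which the bonds change does the transition state lie? Does the path pass through a single stage or through several? How far has N9-N3 come at given places on the way, and what do the two atoms show on the other side of the top? Barriers are counted from the minimum at the reactant end of the path; unless something else is named they are given in electronic energy, in the gas phase, at B3LYP-D3(BJ)/def2-SVP.

The pair to look at on the climb is N9 and N3. In the calculation, 24% into the stretch of the path in which the bonds change, the electronic energy at B3LYP-D3(BJ)/def2-SVP in the gas phase stands at 22.2 kcal/mol above the minimum at the reactant end of the path; N9-N3 is 2.19 Å long (bond order 0.22).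

The top of the path is the next place to look at. The transition state lies at 49% of the stretch of the path in which the bonds change. The calculation gives a barrier of 24.6 kcal/mol in electronic energy above the minimum at the reactant end of the path at B3LYP-D3(BJ)/def2-SVP in the gas phase. Beside it stands a barrier of 24.0 kcal/mol in electronic energy above the minimum at the reactant end of the path at ωB97M-V/def2-TZVP//B3LYP-D3(BJ)/def2-SVP in the gas phase. Judged by how far the bond changes have come, the transition state is early. The path has a single stage.

The new bond itself is what remains to be followed. N9-N3 reaches half of its change at 59% of the stretch of the path in which the bonds change.

On the other side of the top, N9 and N3 are again the pair to look at. In the computed path, 97% into the stretch of the path in which the bonds change, the electronic energy at B3LYP-D3(BJ)/def2-SVP in the gas phase stands at 11.6 kcal/mol above the minimum at the reactant end of the path; N9-N3 is 1.44 Å long (bond order 1.08). At 97% of that stretch the path is not yet at its end: the energy there lies 4.6 kcal/mol above the minimum at the product end of the path. The step comes with a reaction energy in electronic energy between the minima at the two ends of the path at B3LYP-D3(BJ)/def2-SVP in the gas phase that comes to 7.0 kcal/mol.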